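Start with the groups at the reacting atoms, as the drawing has them: `C/[N+:2]([CH2-:8])=[CH:4]\C#N.CO[C:7](C)=[CH2:9]>>CO[C@@:7]1(C)[CH2:8][N:2](C)[C@@H:4](C#N)[CH2:9]1`. The step drawn here, read from left to right, is a 1,3-dipolar cycloaddition of an azomethine ylide to an alkene. In the ylide, the middle atom N2 carries a methyl group and a formal positive charge. One of its carbon neighbours, C4, bears a hydrogen and a cyano group and is joined to N2 by a double bond. The other, C8, is a methylene end with the formal negative charge. In the alkene, C7 bears a methoxy group and a methyl group, and C9 is a methylene end, joined to C7 by the double bond. Two bonds form: C4-C9 joins the cyano-bearing carbon of the ylide to the methylene end of the alkene, and C8-C7 joins the methylene end of the ylide to the carbon with the methoxy and methyl groups. C9-C7 drops to a single bond, and so does N2-C4. The product is an uncharged five-membered ring of four carbons and one nitrogen, with C4 and C7 as drawn stereocentres. The two barriers are taken from the separated molecules; one level serves throughout, B3LYP-D3(BJ)/def2-SVP in the gas phase, for geometries and harmonic frequencies too; in this class two molecules meet at the saddle point. The zero-point energy is the vibrational energy left at absolute zero; the saddle point's share less the starting point's is added to the electronic barrier. This step has an electronic barrier of 6.6 kcal/mol; with zero-point energy it stands at 8.0 kcal/mol: a correction of +1.4 kcal/mol. 62 of this class's steps give a median correction of +1.6 kcal/mol; their middle four fifths span +1.2 kcal/mol to +1.8 kcal/mol; the step told here lies inside that range. A margin of 0.4 kcal/mol around the electronic barrier plus 1.6 kcal/mol took in at least four in five of these steps: keep it for a further step. Here: 8.2 kcal/mol by the sum, 8.0 kcal/mol by the calculation: 0.2 kcal/mol apart, inside the margin.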